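Study notes on one pair, for later use.

`COC(=O)[N-:4][N+:1](C)=[CH2:7].COC[C:8]#[CH:9]>>COC[C:8]1=[CH:9][N:4](C(=O)OC)[N:1](C)[CH2:7]1`

`COC(=O)[N-:4][N+:1](C)=[CH2:7].CC(C)[C:8]#[CH:9]>>COC(=O)[N:4]1[N:1](C)[CH2:7][C:8](C(C)C)=[CH:9]1`

The pair shown is made of two reactions of a single class: each time, from left to right as drawn, a 1,3-dipolar cycloaddition of an azomethine imine to an alkyne.

The single change between the two: the group on C8 of the alkyne is methoxymethyl in the methoxymethyl member and isopropyl in the isopropyl member. In both members the left-hand side is two separate molecules. One is the azomethine imine: N1 carries a positive charge and is double-bonded to the methylene carbon C7, and N4 carries a negative charge and a methoxycarbonyl group. The other is a terminal alkyne, with C8 triple-bonded to C9. The right-hand side is one molecule with a five-membered ring. That ring runs N1, N4, C9, C8, C7 and back to N1. Two bonds form, C7-C8 and N4-C9. C7-N1 drops to a single bond. C8-C9 is triple on the left and double on the right. The charges on N1 and N4 are gone. The changed group stands directly on C8, an atom whose bonds change, on both sides: on an alkyne carbon at the left, on a ring carbon at the right. In the isopropyl member the branching carbon is bonded to C8; in the methoxymethyl member a methylene carbon is bonded to C8, and the oxygen sits one atom further out.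

Lower means more negative or less positive, and a lower member is named only where the two differ by more than 1.0 kcal/mol; both reaction energies are defined alike: the difference between the separate, relaxed molecules of the two sides, with the left-hand side subtracted; what is compared throughout is the electronic reaction energy in the gas phase; reactants and products keep the structures optimised at B3LYP-D3(BJ)/def2-SVP, at whichever level their energy is computed. At M06-2X/def2-TZVP, -65.5 kcal/mol is computed as the reaction energy of the methoxymethyl member, -62.8 kcal/mol as that of the isopropyl member; the two differ by 2.7 kcal/mol, with the methoxymethyl member the lower. At ωB97M-V/def2-TZVP the reaction energy of the methoxymethyl member is -69.0 kcal/mol and that of the isopropyl member -66.3 kcal/mol; the methoxymethyl member's reaction energy is the lower of the two, by 2.7 kcal/mol. The difference, the isopropyl member's reaction energy less the methoxymethyl member's, is what a formal exchange would cost or give: the isopropyl member's reaction forwards together with the methoxymethyl member's backwards. From M06-2X/def2-TZVP to ωB97M-V/def2-TZVP, -3.5 kcal/mol is the shift of the methoxymethyl member's reaction energy and -3.5 kcal/mol that of the isopropyl member's: the difference stays at +2.7 kcal/mol, the same to the tenth. Within the class (263 counted pairs from 257 reactions), the median shift of a reaction energy is 3.2 kcal/mol in size, the median change of a difference 0.3 kcal/mol; eight in ten differences change by 0.6 kcal/mol or less; a lower member is named at M06-2X/def2-TZVP in 212 pairs; at ωB97M-V/def2-TZVP that member stays lower in 202, gives way in none, and the call is too close in 10; the pairs counted for the class include this pair. In the case of one more pair from this class, carry the difference at M06-2X/def2-TZVP over unchanged; eight times out of ten the difference at ωB97M-V/def2-TZVP lies within 0.6 kcal/mol of that; of the 212 ranked pairs the ranking survives in 202; for a single reaction energy the median shift is 3.2 kcal/mol: at least twice a difference's 0.3 kcal/mol; the accuracy of either level is not what these counts test. The rule holds exactly here: the difference is the same to the tenth at both settings; the methoxymethyl member stays the lower member, at M06-2X/def2-TZVP and at ωB97M-V/def2-TZVP.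

How often such an estimate holds was counted on some computed cases of the class; for further cases it may hold less often.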